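In `COC(=O)[N-:4][N+:7](C)=[CH2:1].CO[C:9]#[CH:6]>>COC(=O)[N:4]1[N:7](C)[CH2:1][C:9](OC)=[CH:6]1`, a methoxycarbonyl group sits on N4, a methyl group on N7 and a methoxy group on C9, while C1 is a methylene end and C6 carries one hydrogen. The step drawn here, read from left to right, is a 1,3-dipolar cycloaddition of an azomethine imine to an alkyne. The azomethine imine `[CH2:1]=[N+:7](C)[N-:4]C(=O)OC` is a chain of three atoms, N4, N7 and C1: N4 bears the formal negative charge, N7 bears the formal positive charge, and a double bond joins N7 to C1. The alkyne `[CH:6]#[C:9]OC` is terminal, with a triple bond between C9 and C6. Two bonds form: C1-C9 joins the methylene end of the azomethine imine to the substituted alkyne carbon, and N4-C6 joins the negatively charged nitrogen to the terminal alkyne carbon. C1-N7 drops to a single bond, and C9-C6 changes from a triple bond to a double bond. The product `COC(=O)[N:4]1[CH:6]=[C:9](OC)[CH2:1][N:7]1C` is a neutral five-membered ring of N4, N7, C1, C9 and C6, in which N4 and N7 each have three bonded neighbours. As its zero a barrier has the separated molecules; every barrier here is an electronic energy at B3LYP-D3(BJ)/def2-SVP; the structures are the gas-phase ones throughout, and a solvent model is laid on them in single-point calculations. For this step a barrier of 4.8 kcal/mol in the gas phase stands beside one of 8.7 kcal/mol in a conductor-like polarizable continuum model of acetonitrile, a shift of +3.9 kcal/mol with the change of medium. Among the steps counted for the class, 187 in all, eight of ten shifts lie from +1.7 kcal/mol to +5.7 kcal/mol, around a median of +3.1 kcal/mol; this step belongs to those counted and lies within that span. Should a further step of the class come up, the class's rule gives that step's barrier in the conductor-like model of acetonitrile as the one in the gas phase plus 3.1 kcal/mol, plus or minus 2.6 kcal/mol (so far does the span reach from its median); the margin is as wide as the shift scatters in the class and says nothing of a model's accuracy; with 2.6 kcal/mol of margin on 3.1 kcal/mol, eight cases of ten share the sign of the shift, while its size runs from +1.7 kcal/mol to +5.7 kcal/mol. On the present step 4.8 kcal/mol plus 3.1 kcal/mol comes out at 7.9 kcal/mol; the calculation in the conductor-like model of acetonitrile gives 8.7 kcal/mol; the two lie 0.8 kcal/mol apart, inside the margin; without the 3.1 kcal/mol of the rule the gap is 3.9 kcal/mol.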